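Which bonds have to be made and broken in `C[C@@H]1[C@@H]([Si](C)(C)C)[C@@H:4]2[CH:6]=[N:8][C@H:3]1[N:7]=[N:5]2>>C[C@@H]1[C@@H]([Si](C)(C)C)[CH:4]=[CH:6][N:8]=[CH:3]1.[N:5]#[N:7]`? Two bonds break, C4-N5 and N7-C3. No new bond forms between atoms that are apart in the reactant; every other change lies in bonds that are already there.

What is the molecule on the left? `C[C@H]1[C@H:3]2[N:8]=[CH:6][C@H:4]([N:5]=[N:7]2)[C@@H]1[Si](C)(C)C` is a bicycle with two bridgehead carbons, C3 and C4, each carrying one hydrogen. Three bridges of two atoms each join these carbons. One is N7 and N5, doubly bonded to each other, with N7 on C3 and N5 on C4. One is N8 and C6, also doubly bonded, with N8 on C3 and C6 on C4. The third is a pair of saturated ring carbons.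

What comes out on the right? Two molecules leave the path: `C[C@H]1C=NC=C[C@@H]1[Si](C)(C)C`, a single ring of six atoms, five of them carbon and one nitrogen, and `N#N`.

The step drawn here, read from left to right, is a retro-Diels-Alder loss of dinitrogen from the bicyclic adduct of an azine and an alkene.

How do the remaining atoms rearrange as drawn? With C4-N5 and N7-C3 gone, N5 and N7 leave as a pair, and N5-N7 goes from a double bond to a triple bond. C4-C6 rises to a double bond. C3-N8 rises to a double bond. N8-C6 drops to a single bond. The ring of the product therefore holds the chain C3, N8, C6, C4, with double bonds at its two ends and a single bond in its middle.

What sits on and next to the reacting atoms? C3 and C4 carry a hydrogen each and keep it. C6 carries one hydrogen, and N8 carries none. The saturated carbon bonded to C3 bears a methyl group. The saturated carbon bonded to C4 bears a trimethylsilyl group. These two saturated carbons are bonded to each other, and each keeps its hydrogen and its group in the product.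

How do the two breaking bonds differ as drawn? C3, at one end of N7-C3, is bonded to the ring nitrogen N8 and to the methyl-bearing carbon. C4, at one end of C4-N5, is bonded to the ring carbon C6 and to the silyl-bearing carbon.

At B3LYP-D3(BJ)/def2-SVP in the gas phase: electronic energies, counted from the minimum at the reactant end of the path; a bond's progress is the share made of its change in Wiberg bond order between the path's two ends. This step's barrier is 9.4 kcal/mol and its reaction energy -30.6 kcal/mol. The saddle point has C4-N5 at 1.88 Å (bond order 0.54) and N7-C3 at 1.80 Å (bond order 0.58).

On the mean the two breaking bonds have come 41% of their way at the saddle point; the 376 steps of its class computed alike show a median of 39%, eight of ten between 36% and 42%: this step lies at the upper edge of that span, within a point of its end. Halved at the median of their reaction energies, -35.3 kcal/mol, these steps show a median of 38% at the saddle points of the more downhill half and of 39% in the other half: within a point of each other: in this class the two halves do not part; this step is of the less downhill half. Beside two other classes computed alike, from the most downhill on, each with its median reaction energy and the median of how far the bonds have come at its saddle points: this step's own class, 376 steps: -35.3 kcal/mol, 39%; 49 steps of the kind a 1,3-dipolar cycloaddition of a nitrile oxide to an imine: -33.2 kcal/mol, 24%; 224 steps of the kind a retro-Diels-Alder loss of an alkyne from a 7-oxanorbornadiene to a furan: +11.2 kcal/mol, 60%. Eight of ten or more of the steps of this step's class keep within 3 points of its median; allow for as much on a next step of the class.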